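At the reactant end of the path stand two separate molecules, and the step as drawn is `C[CH:3]=[N+:4]=[N-:5].CO/[CH:9]=[CH:2]/C>>CO[C@@H:9]1[C@H:3](C)[N:4]=[N:5][C@H:2]1C`. The step drawn here, read from left to right, is a 1,3-dipolar cycloaddition of a diazo compound to an alkene.

In the diazo compound, C3 carries a methyl group and one hydrogen and is joined by a double bond to N4, and N4 is joined by a double bond to the terminal N5; the drawing puts a plus sign on N4 and a minus sign on N5. In the alkene, C9 carries a methoxy group, C2 carries a methyl group, and the two carbons share a double bond. Neither molecule has a ring. The product as drawn has one, and it is five-membered. Going round it, one meets C3, N4, N5, C2 and C9. Two bonds must form to close it, C3-C9 and N5-C2. Each joins an end of the three-atom chain C3, N4, N5 to one carbon of the alkene: C3 to the carbon with the methoxy group, N5 to the carbon with the methyl group. In the drawing, C3-N4 drops to a single bond and C9-C2 drops to a single bond. N4 and N5 are drawn with a double bond on both sides of the arrow. The three substituted ring carbons lie in a row, C3, C9 and C2, with the methoxy-bearing C9 in the middle, and N4 and N5 fill the remaining two ring positions.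

Along the path, the pairs to watch are C3 with C9 and N5 with C2. The setting, unless another is named: electronic energy, B3LYP-D3(BJ)/def2-SVP, the gas phase, with a barrier measured from the complex of the two partners. Charges are IAO charges and bond orders are Wiberg bond orders in the IAO basis. How far apart do these two pairs stand near the start of the stretch in which the bonds change? Once 3% of the stretch of the path in which the bonds change lies behind, the electronic energy at B3LYP-D3(BJ)/def2-SVP in the gas phase has come to 10.4 kcal/mol above the complex of the two partners; C3-C9 measures 2.60 Å (bond order 0.07), N5-C2 measures 2.58 Å (0.06).

Where does the transition state lie? The transition state comes at 38% of the stretch of the path in which the bonds change. Judged by how far the bond changes have come at the transition state, 35% on average (under 40% early, over 60% late), the transition state is early; the per cent of the stretch says where it lies on the way, which is another measure. How high is the barrier there? The calculation gives a barrier of 20.5 kcal/mol in electronic energy above the complex of the two partners at B3LYP-D3(BJ)/def2-SVP in the gas phase. Beside it stands a barrier of 22.6 kcal/mol in electronic energy above the complex of the two partners at ωB97M-V/def2-TZVP//B3LYP-D3(BJ)/def2-SVP in the gas phase. The path runs in one stage.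

Where along the stretch is each new bond half changed? C3-C9 is half changed at 46% of the stretch of the path in which the bonds change, and N5-C2 is half changed at 51% of that stretch.

The atoms to look at once more are C3, C9, N5 and C2. Once 97% of the stretch of the path in which the bonds change lies behind, the electronic energy at B3LYP-D3(BJ)/def2-SVP in the gas phase has come to 16.0 kcal/mol below the complex of the two partners; C3-C9 measures 1.61 Å (bond order 0.92), N5-C2 measures 1.68 Å (0.87). From the point at 97% of that stretch the energy has 8.2 kcal/mol yet to fall to the minimum at the product end of the path. The step has a reaction energy of -24.2 kcal/mol in electronic energy between the minima at the two ends of the path at B3LYP-D3(BJ)/def2-SVP in the gas phase. With the geometries unchanged, a better level, ωB97M-V/def2-TZVP, gives this step a reaction energy of -32.9 kcal/mol.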